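What could a forecaster see here? It had the structures, the bond that changes, the level and the medium. Of energies, distances and bond orders it saw nothing. The step as drawn is this:

`COC(=O)[C:3](/[CH:8]=[CH:2]/c1cccc(F)c1)=[N+:5]=[N-:6]>>COC(=O)[C:3]1=[CH:8][C@@H:2](c2cccc(F)c2)[N:6]=[N:5]1`

The step drawn here, read from left to right, is a 1,5-electrocyclisation of a vinyldiazo compound to a 3H-pyrazole.

What can be read off that drawing? C3 carries the ester group and the diazo nitrogens N5 and N6. C3 is also joined to C8, and C8 is double-bonded to C2, which bears the fluorophenyl ring. C2-N6 forms, and nothing is drawn as breaking. C2-C8 and C3-N5 drop to single bonds and C8-C3 rises to a double bond. The product is drawn with a five-membered ring.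

From there the forecaster had to reason without numbers. The forecaster reasoned that the ester on C3 would draw density out of the conjugated chain and would stiffen the conjugation that the closure would have to disrupt. It judged that the fluorophenyl group on C2 would offer only weak help as N6 approached. The forecaster concluded that the barrier would be that of a thermally accessible cyclization with the ester conjugation as its main cost. The forecaster pictured C2-N6 as still long at the transition state. That distance should lie roughly midway between the nonbonded separation in the reactant and the final single bond. The forecaster inferred a central transition state that would lean toward neither end of the path.

Three things have to be known to test this: how high, how long, and where along the path. An energy means nothing until its terms are fixed, and here barriers are counted from the minimum at the reactant end of the path; unless something else is named they are given in electronic energy, in the gas phase, at ωB97M-V/def2-TZVP//B3LYP-D3(BJ)/def2-SVP.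

Is there a genuine saddle point to measure from? The calculation locates a transition state with a single imaginary frequency of 338i cm-1, and the path has a single stage.

How high does it stand? The climb comes out as a barrier of 28.0 kcal/mol in electronic energy above the minimum at the reactant end of the path at ωB97M-V/def2-TZVP//B3LYP-D3(BJ)/def2-SVP in the gas phase. The blind forecast of 24.0 kcal/mol for the barrier in electronic energy above the minimum at the reactant end of the path at ωB97M-V/def2-TZVP//B3LYP-D3(BJ)/def2-SVP in the gas phase lies 4.0 kcal/mol under the calculated value.

And the other end of the path? Next comes a reaction energy of -2.1 kcal/mol in electronic energy between the minima at the two ends of the path at ωB97M-V/def2-TZVP//B3LYP-D3(BJ)/def2-SVP in the gas phase.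

How long is the forming bond at the saddle point? The optimised structure has a C2-N6 distance of 2.16 Å at the transition state. The forecast of 2.15 Å for C2-N6 is 0.01 Å shorter than the calculated value and counts as a hit. The closed ring shows a C2-N6 distance of 1.49 Å at the product end of the path.

A distance alone leaves open how far the bonding has gone, and that needs bond orders and their definition: the charges are IAO charges and the bond orders are of Wiberg's kind, in the IAO basis, at B3LYP-D3(BJ)/def2-SVP. What do the changing bonds look like at the saddle point? The structure carries a bond order of 0.43 for C2-N6 at the transition state, a bond order of 1.47 for C8-C3 and a bond order of 1.32 for C2-C8. Between the two nitrogens it has a bond order of 2.13 for N5-N6. What does that amount to for the new bond? C2-N6 stands at 40% of its change in bond order. The blind forecast that the transition state would be central holds: this is a central transition state.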